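`N/[N:8]=[C:6](\O)[O:3][CH:2]=O`

A ring of four reacting atoms, C2, O3, C6 and N8, stands at the saddle point of the step `N/[N:8]=[C:6](\O)[O:3][CH:2]=O>>N[N:8]([CH:2]=O)[C:6](O)=[O:3]`. A carbon-nitrogen bond forms, a carbon-oxygen bond breaks, a carbon-oxygen single bond becomes a double bond and a carbon-nitrogen double bond becomes a single bond: this pattern the step shares with the other members of its class, steps that start from one molecule, all from two public data sets, all recomputed at one level. In the steps of one class the same bonds change and the same ones share an atom; the members have at most 9 non-hydrogen atoms.

The reactant is an open-chain molecule with seven non-hydrogen atoms. At its centre stands C6, which bears a hydroxyl group, a double bond to N8 and a single bond to O3. N8 carries an amino group and holds no hydrogen of its own. O3 joins C6 to C2, a formyl carbon with one hydrogen and a double bond to its own oxygen. In the step C2 exchanges one neighbour for another: the C2-O3 bond breaks and the new C2-N8 bond forms, which places the formyl group on N8. At C6, the C6-O3 bond rises to a double bond and the C6-N8 bond drops to a single bond. The product is a carbamic acid whose nitrogen N8 bears three groups by single bonds: the amino group, the formyl group and the carboxylic carbon C6. O3 is now the carbonyl oxygen of that acid, bound to C6 alone.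

In this class one molecule passes through the saddle point; its barriers here are measured from the minimum at the reactant end of the path, at B3LYP-D3(BJ)/def2-SVP, gas phase, on that level's own geometries and harmonic frequencies. The zero-point energy is the vibrational energy left at absolute zero; the saddle point's share less the starting point's is added to the electronic barrier. This step's barrier is 23.0 kcal/mol in electronic energy and 22.3 kcal/mol with zero-point energy: a correction of -0.7 kcal/mol. The class is counted over 46 steps: their median correction is -2.1 kcal/mol, and four in five of them fall between -3.1 kcal/mol and -1.1 kcal/mol; the step told here lies over that range. An estimate for a further step of the class: its electronic barrier with 2.1 kcal/mol taken off, give or take 1.0 kcal/mol; at least four counted steps in five bear that out. Applied here the rule yields 20.9 kcal/mol, the calculation 22.3 kcal/mol; that leaves 1.4 kcal/mol, which is outside the margin.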